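The case under discussion is `COC[C@H]1CC[C@H]2OC(=O)[C:1](=[CH2:4])[C@@]12O.C1CC[CH:6]CC1>>COC[C@H]1CC[C@H]2OC(=O)[C:1]([CH2:4][CH:6]3CCCCC3)[C@@]12O`. C1 carries the carbonyl carbon of the five-membered lactone ring and the ring carbon that bears the hydroxyl group. C4 is a bare methylene end with two hydrogens, and C6 is the radical carbon of the cyclohexyl radical, with one hydrogen and two ring carbons. The new bond is C4-C6, and C4-C1 becomes a single bond. As drawn, the step is an attack of a carbon radical on the unsubstituted end of an alkene that bears a carbonyl group.

The forecaster reasoned that the radical left on C1 would be tertiary and delocalised into the carbonyl. It expected a strongly exothermic step with an early transition state, and it expected the forming bond to be long there. The forecaster thought that a polar match between the radical and the unsaturated ester would help. It reasoned that weak contacts would bind the two reactants, and it expected a barrier larger than one counted from separated species.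

How long are the bonds in question? The alkene of the substrate has C4-C1 measuring 1.32 Å at the reactant end. The transition state shows C4-C6 of length 2.34 Å at the transition state and a C4-C1 distance of 1.35 Å at the transition state. For that forming distance, the forecast of 2.29 Å for C4-C6 ended up 0.05 Å too short.

What is the barrier, then? Behind both geometries and energies stands OrbMol v2, which is a neural network potential. Numbers mean gas-phase electronic energy, measured from the complex of the two partners. The calculation arrives at a 3.6 kcal/mol barrier. The blind forecast of 7.0 kcal/mol for the barrier proved 3.4 kcal/mol too high. Just one starting conformer and arrangement of the partners was followed.

The remaining question is where the step ends. The product shows C4-C6 measuring 1.55 Å at the path's end and a C4-C1 distance of 1.48 Å at the end of the path. The step closes with a -31.1 kcal/mol reaction energy from one end of the path to the other. The potential aims to copy ωB97M-V in def2-TZVPD.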